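`c1coc([C@H:2]2[N:1]=[CH:8][CH2:4]2)c1`

The bonds at stake are C4-C2, C4-C8, N1-C2 and C8-N1, all four of them sides of one ring, in the reaction `c1coc([C@H:2]2[N:1]=[CH:8][CH2:4]2)c1>>c1coc(/[CH:2]=[N:1]/[CH:8]=[CH2:4])c1`. As drawn, from left to right, this step is a four-electron ring opening of a 1-azetine. The reactant, `[CH:8]1=[N:1][C@H:2](c2ccco2)[CH2:4]1`, is a four-membered ring of one nitrogen and three carbons, closed in the sequence N1, C2, C4, C8 and back to N1. N1 carries no hydrogen; it is joined to C8 by the one double bond of the ring and to C2 by a single bond. C8 bears one hydrogen. C4 is a methylene group between C8 and C2, with two hydrogens and no other substituent. C2 is the one substituted ring atom: beyond N1 and C4 it bears a hydrogen and a furan ring, attached through the furan carbon next to the furan oxygen, and the drawing gives C2 a defined configuration. The furan ring, five-membered with one oxygen, has none of its bonds among those that change, and its link to C2 stays in place.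

C4-C2 breaks, and this is the one bond lost. No connection forms between atoms that were apart, so the four-membered ring opens to a chain. C4-C8 rises to a double bond, N1-C2 rises to a double bond, and C8-N1 drops to a single bond. The product, `[CH2:4]=[CH:8]/[N:1]=[CH:2]/c1ccco1`, is an open chain with C2 and C4 at its two ends and a double bond at each: N1-C2 on the side of the furan ring, drawn with the E geometry, and C4-C8 at the other end. C2 now bears its hydrogen and the furan ring beside that double bond, with the stereocentre gone, and C4 bears its two hydrogens as the methylene end of the chain.

B3LYP-D3(BJ)/def2-SVP for energies, geometries and harmonic frequencies alike, an ideal gas at 298.15 K and 1 atm; in this class one molecule passes through the saddle point, and barriers count from the reactant at its lowest located minimum. From electronic to Gibbs free energy a barrier adds three changes: zero-point energy, thermal enthalpy, and entropy times minus the temperature. In electronic energy 24.8 kcal/mol, in free energy 23.6 kcal/mol: this reaction's correction comes to -1.2 kcal/mol. In the 329 reactions counted for this class the median correction is -1.6 kcal/mol, four in five from -2.4 kcal/mol to -1.1 kcal/mol; here it lies inside that range. Taking 1.6 kcal/mol off the electronic barrier of each of these reactions gave the one in free energy to within 0.8 kcal/mol in at least four cases in five: the margin to keep. For this reaction the median correction gives 23.2 kcal/mol, the computed barrier 23.6 kcal/mol: a gap of 0.4 kcal/mol, inside the margin.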